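`[n:1]1[c:5](-[c:8]2[c:9]3[cH:2]cccc3cc[cH:4]2)[n:7](c(n1)S(C)(=O)=O)[CH3:6]`

The part that moves is the bond C5-C8, which joins a five-membered triazole ring to a naphthalene. `[n:1]1[c:5](-[c:8]2[c:9]3[cH:2]cccc3cc[cH:4]2)[n:7](c(n1)S(C)(=O)=O)[CH3:6]` The triazole ring carries a methyl group on N7 and a methylsulfonyl group on the carbon between N7 and the unlabelled nitrogen. No bond forms or breaks: this is the passage of two linked aromatic rings through a common plane. Of the four atoms beside the axis, N7 bears a methyl group, N1 is bare, C9 belongs to a fused ring and C4 bears a hydrogen. In the flat form N7 lines up with C4, and N1 with C9. Both geometries and energies are those of the neural network potential OrbMol v2.

The forecaster looked for what crowded the flat form and judged the methyl on N7, pressing against H4, to be the serious contact, though the wide exterior angles of the five-membered ring splayed those groups apart and made it milder than the same contact between two six-membered rings. On the other side, N1 carried only a lone pair and faced the peri hydrogen H2, a short contact that the forecaster thought weakly attractive and cheap, even if the peri geometry still forced some angle opening. Regained conjugation in the flat form, with the electron-poor triazole pulled further by the sulfonyl group and accepting donation from the naphthalene, was taken to lower the barrier a little. The sulfonyl group was held to sit remote from the axis and to act only through this electronic effect. At the start, the forecaster reasoned, the methyl and H2 together pushed the rings well out of plane, yet short of perpendicular, as some residual conjugation survived. Passage through the flat form, with in-plane bending easing the methyl contact, was judged to cost a moderate amount.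

The calculation traced the whole turn about this bond. The potential stands in for ωB97M-V in def2-TZVPD. Before the turn the twist about C5-C8 is about 55°, at the saddle point 0°, after the turn about 55°. The guess for the twist at the start, 68°, lay about 13° too wide. At the transition state the dihedral angle N7-C5-C8-C9 comes to 180°. Where N7 passes C4, H6···H4 closes to 2.03 Å in the transition state. At the transition state, where N1 meets C9, N1···H2 is down to 2.08 Å. The angle C5-C8-C9 reads 122° in the transition state, against 121° before the turn and 121° after the turn. C5-C8 moves from 1.47 Å before the turn to 1.48 Å at the transition state and to 1.47 Å after the turn. Gas-phase electronic energy is meant, counted from the first minimum. The turn costs a barrier of 6.6 kcal/mol. The path was traced from a single initial conformer. The guess of 6.5 kcal/mol for the barrier lay 0.1 kcal/mol too low. The end minus the start is 0.1 kcal/mol, too little to call one the lower. A second flat form, N7 beside C9, was left out.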